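`F[C:8](=[CH2:7])[CH:5]=[O:2].C1[CH:6]=[CH:3]1>>F[C:8]1=[CH:5][O:2][C@@H:3]2C[C@@H:6]2[CH2:7]1`

`CC[C:8](=[CH2:7])[CH:5]=[O:2].C1[CH:6]=[CH:3]1>>CC[C:8]1=[CH:5][O:2][C@@H:3]2C[C@@H:6]2[CH2:7]1`

As drawn, from left to right, either reaction is a hetero-Diels-Alder reaction of a heterodiene with an alkene.

One swap between the two structures: C8 bears a fluorine atom in the fluoro member and an ethyl group in the ethyl member, and the rest is identical. Each heterodiene is an unsaturated aldehyde with the chain C7, C8, C5, O2: terminal methylene C7 is double-bonded to C8, and aldehyde carbon C5 is double-bonded to O2. The alkene in both is cyclopropene, where C6 and C3 share the double bond and a methylene bridge. Two bonds form: C7-C6 and O2-C3. No connection between atoms is lost. C7-C8 drops to a single bond, as do C5-O2 and C6-C3, and C8-C5 rises to a double bond. C8 takes part in neither new bond; it stands directly next to C7, which does. Each product has a six-membered ring of C8, C5, O2, C3, C6 and C7, fused to a three-membered ring at C3 and C6, with the swapped group on C8.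

For either member a barrier is the height above the separated molecules; two barriers that lie 1.0 kcal/mol or less apart count as too close to call; each structure is optimised at B3LYP-D3(BJ)/def2-SVP, and the harmonic frequencies are computed on it at the same level; the level and the medium stay the same throughout: B3LYP-D3(BJ)/def2-SVP, in the gas phase; to get the zero-point-corrected energy, the harmonic vibrations' zero-point energy is added to the electronic energy. Each member's transition state is the exo one; the endo paths are not compared here.

The barriers in electronic energy are 10.1 kcal/mol for the fluoro member and 12.0 kcal/mol for the ethyl member; the gap is 1.9 kcal/mol, and the lower barrier is the fluoro member's.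

In the zero-point-corrected energy one finds a barrier of 11.7 kcal/mol for the fluoro member and of 13.4 kcal/mol for the ethyl member; between the two lies a gap of 1.7 kcal/mol, the fluoro member being the lower.

With the change of the kind of energy the fluoro member's barrier moves by +1.6 kcal/mol and the ethyl member's by +1.4 kcal/mol; the gap, the ethyl member's barrier less the fluoro member's, goes from +1.9 kcal/mol to +1.7 kcal/mol: a move of 0.2 kcal/mol.

For the 110 pairs counted in this class, which 138 reactions make up, a gap moves by 0.2 kcal/mol in the median where a barrier moves by 1.7 kcal/mol (sizes alone), and by 0.2 kcal/mol or less in eight pairs of ten; counted over the 65 pairs whose gap is called in electronic energy: the same order in the zero-point-corrected energy in 64, the other order in none, too close to call in 1; this pair is one of those counted.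

If a further pair of this class is in question, carry the gap over from electronic energy to the zero-point-corrected energy unchanged and allow 0.2 kcal/mol, which covers eight cases of ten; a barrier by itself moves by 1.7 kcal/mol in the median, at least twice as far as a gap (0.2 kcal/mol); how true the harmonic treatment is lies outside these numbers.

For this pair the gap's move is 0.2 kcal/mol: within the 0.2 kcal/mol that covers eight cases of ten; the fluoro member has the lower barrier in electronic energy and in the zero-point-corrected energy alike: the order holds.

How often such an estimate holds was counted on some computed cases of the class; for further cases it may hold less often.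

Outside that comparison, on the same geometries, the more reliable ωB97M-V/def2-TZVP gives electronic barriers of 17.1 kcal/mol for the fluoro member and 18.8 kcal/mol for the ethyl member.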